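Read as drawn, `Brc1ccc[n:1]c1.C[C:8](=[O:3])[O:7][OH:5]>>Brc1ccc[n+:1]([O-:5])c1.C[C:8]([OH:3])=[O:7]` has N1 as a ring nitrogen with no substituent, flanked by two ring carbons that each bear hydrogen; the bromine stands on the ring carbon beyond one of these neighbours. The step drawn here, read from left to right, is an oxidation of a pyridine at nitrogen to its N-oxide by a peracid. In the peracid, C8 bears a methyl group, a double bond to O3 and a single bond to O7. O7 is joined to O5, and O5 carries H5. The oxygen O5 is the atom that reaches N1: N1-O5 forms and O5-O7 breaks. In the same step, O5-H5 breaks and H5-O3 forms, which places the hydrogen on the former carbonyl oxygen. C8-O3 drops to a single bond, and O7-C8 rises to a double bond. What is new in the pyridine product is the oxygen O5 on N1, with a formal positive charge on N1 and a formal negative charge on O5; the carboxylic acid now bears the former H5 on O3. Counted from the separated molecules: electronic energies, gas phase, geometries from B3LYP-D3(BJ)/def2-SVP throughout. From M06-2X/def2-TZVP to ωB97M-V/def2-TZVP this step's barrier goes from 28.2 kcal/mol to 24.7 kcal/mol: by -3.5 kcal/mol. The median move among 58 steps of its class computed alike is -3.8 kcal/mol; eight of ten moves range from -4.0 kcal/mol to -3.6 kcal/mol: this step lies over the upper end of that span. The class's median added to the barrier at M06-2X/def2-TZVP estimates the barrier at ωB97M-V/def2-TZVP for a next step computed alike, 0.2 kcal/mol being the allowance: in eight of ten cases or more a counted step stayed within the allowance. Left as they are, this step's two barriers are 3.5 kcal/mol apart; the median puts the sum at 24.4 kcal/mol, a distance of 0.3 kcal/mol: outside the allowance. This step is itself among the 58 steps counted.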